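The reactant `C[C:9](=[O:5])[C:8](C)=[CH2:4]` is a chain of four reacting atoms: O5 is doubly bonded to C9, C9 is joined to C8, and C8 is doubly bonded to the methylene end C4. C9 carries a methyl group, and so does C8. C4 bears only hydrogens, and O5 has no other partner than C9.

What must happen to reach `C[C:9]1=[C:8](C)[CH2:4][O:5]1`? The two ends of the chain are joined, so a ring closes. C4-O5 forms. C9-O5 drops to a single bond, C8-C4 drops to a single bond, and C9-C8 rises to a double bond. The product is a ring of four atoms that keeps both methyl groups on its double bond.

How would the path run, judged from the drawings alone? The forecaster reasoned that the new bond would form while the two double bonds reorganise. It saw nothing that should give an intermediate or a second event, so it expected a path in one stage.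

How high, and where, would the top be? The forecaster argued that the reactant would give up its conjugation and a carbonyl double bond for a small ring. It therefore expected the closure to be the hard direction, and it expected the barrier to contain both the cost of the ring closure itself and the energy difference to the product. The forecaster concluded that the transition state should be late, with the ring almost made.

Now to the calculation, and its conventions: barriers are counted from the minimum at the reactant end of the path; unless something else is named they are given in electronic energy, in the gas phase, at B3LYP-D3(BJ)/def2-SVP. On the bonds, the bond orders are of Wiberg's kind, in the IAO basis.

Where do the two chain ends stand at the start of the stretch? In the calculation, 2% into the stretch of the path in which the bonds change, the electronic energy at B3LYP-D3(BJ)/def2-SVP in the gas phase stands at 30.5 kcal/mol above the minimum at the reactant end of the path; C4-O5 is 2.25 Å long (bond order 0.12).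

Where does the top of the path lie? Along the computed path, the transition state comes at 49% of the stretch of the path in which the bonds change. On that position, the blind forecast that the transition state would be late does not hold: judged by how far the bond changes have come, the transition state is central.

How high is the top? The saddle point has a barrier in electronic energy above the minimum at the reactant end of the path at B3LYP-D3(BJ)/def2-SVP in the gas phase that comes to 54.2 kcal/mol. A single-point energy on the same geometries gives a barrier in electronic energy above the minimum at the reactant end of the path at ωB97M-V/def2-TZVP//B3LYP-D3(BJ)/def2-SVP in the gas phase that comes to 54.4 kcal/mol. As for the height, the blind forecast of 48.0 kcal/mol for the barrier in electronic energy above the minimum at the reactant end of the path at B3LYP-D3(BJ)/def2-SVP in the gas phase was 6.2 kcal/mol too low.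

What does the new bond look like near the product end? There, 94% into the stretch of the path in which the bonds change, the electronic energy at B3LYP-D3(BJ)/def2-SVP in the gas phase stands at 37.1 kcal/mol above the minimum at the reactant end of the path; C4-O5 is 1.66 Å long (bond order 0.87).

Is there a second event anywhere between the two ends? The blind forecast that the path would run in one stage holds: the path has a single stage.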